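`COc1ccc(/[CH:9]=[CH:5]/[O:2][CH2:8][C:7]#[CH:4])cc1>>COc1ccc([C@H:9]([CH:4]=[C:7]=[CH2:8])[CH:5]=[O:2])cc1`

`F/[CH:9]=[CH:5]/[O:2][CH2:8][C:7]#[CH:4]>>F[C@@H:9]([CH:4]=[C:7]=[CH2:8])[CH:5]=[O:2]`

The two reactions drawn here belong to one class: read from left to right, each is a propargyl Claisen-type [3,3]-sigmatropic rearrangement to an allene.

A single group separates the two structures: C9 bears a 4-methoxyphenyl ring in the 4-methoxyphenyl member and a fluorine atom in the fluoro member. The remaining atoms of the two reactants are drawn alike. In each reactant, O2 joins two carbon units. On one side stands the alkene carbon C5, doubly bonded to C9, which also carries one hydrogen. On the other side stands the methylene carbon C8, bonded to the alkyne carbon C7, whose triple bond runs to the terminal carbon C4. Both reactions share one set of bond changes: C9-C4 forms and O2-C8 breaks, C5-O2 rises to a double bond, C8-C7 rises to a double bond, C7-C4 drops from a triple to a double bond, and C9-C5 drops to a single bond. At the transition state the reacting atoms form a ring of six atoms. The changed group sits on C9 itself, an atom that gains a bond. Each product holds an aldehyde, with C5 as its carbonyl carbon and O2 as its oxygen, and a terminal allene running from C4 through C7 to C8. C9 is a stereocentre in each product, bonded to hydrogen, C4, C5 and the changed group.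

A barrier means, for both members, the height above the reactant at its lowest located minimum; both media are asked on one set of geometries, optimised in the gas phase; the barriers are told in electronic energy, all of them at B3LYP-D3(BJ)/def2-SVP; no lower barrier is named where the two lie within 1.0 kcal/mol. In the gas phase the barrier is 26.2 kcal/mol for the 4-methoxyphenyl member and 24.1 kcal/mol for the fluoro member: the fluoro member has the lower one, by 2.1 kcal/mol. For the 4-methoxyphenyl member the barrier in a conductor-like polarizable continuum model of toluene is 26.7 kcal/mol, for the fluoro member it is 24.6 kcal/mol; between the two lies a gap of 2.1 kcal/mol, the fluoro member being the lower. The change from the gas phase to the conductor-like model of toluene moves the 4-methoxyphenyl member's barrier by +0.5 kcal/mol and the fluoro member's by +0.5 kcal/mol; the gap, the fluoro member's barrier less the 4-methoxyphenyl member's, stays at -2.1 kcal/mol: no move, to the tenth. Across 79 counted pairs of 54 reactions in this class, 0.3 kcal/mol is the median size of a barrier's move and 0.2 kcal/mol that of a gap's; eight of ten gaps move by 0.3 kcal/mol or less; the order that is called in the gas phase, in 64 pairs, stands in the conductor-like model of toluene in 64, is turned round in none and is too close to call in none; this pair is among those counted. Should a further pair of this class come up, the gap in the gas phase carries over to the conductor-like model of toluene as it is, within 0.3 kcal/mol in eight cases of ten; a single barrier moves further, though by less than twice as much: 0.3 kcal/mol in the median against 0.2 kcal/mol; what is counted is how the change of medium carries through a pair, not the error of the continuum model. This pair's own move of the gap, 0.0 kcal/mol, lies within the 0.3 kcal/mol of eight in ten; and the order stands: the lower barrier is the fluoro member's in the gas phase and in the conductor-like model of toluene.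

How often such an estimate holds was counted on some computed cases of the class; for further cases it may hold less often.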